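Let us put on the board what the forecaster could see: the reactant `N[CH2:3][N:7](O)[OH:5]`, the two products `[NH2+]=CN([O-])O` and `[H][H]`, the list of bonds that change, the method and the medium. What it could not see is any number: no energy, no distance, no bond order. We take the same starting point.

Reading the drawing, C3 carries an amino group, the hydrogen H3 and the nitrogen N7. N7 carries two hydroxyl groups, and one of them is O5 with H5. C3-H3 breaks, O5-H5 breaks, and H5-H3 forms. The reacting atoms C3, N7, O5, H5 and H3 close a ring of five atoms at the saddle point. On the product side the amino nitrogen is drawn with a positive formal charge and a double bond to C3, and O5 with a negative one.

Now the reasoning from the structures alone. The forecaster reasoned that two strong single bonds are given up for one bond between the hydrogens and one pi bond, so that the price should be steep. It thought that the new double bond between carbon and nitrogen would help. It argued that the product separates charge with nothing around it to stabilise that separation, and that the negative oxygen would find little delocalisation on its nitrogen. The forecaster concluded that the step would be strongly endothermic, so that the saddle point should come late and look like the charge-separated product. At that point it expected the bond between the two hydrogens to be close to its final length, and it expected the oxygen-hydrogen bond to be clearly stretched.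

We go through the geometry as the optimised structures have it. The new bond comes up with H5-H3 measuring 0.96 Å at the transition state, on its way to H5-H3 measuring 0.76 Å at the product end of the path. The blind forecast of 1.00 Å for H5-H3 at the transition state is 0.04 Å longer than the calculated value and counts as a hit. The hydroxyl bond starts with O5-H5 measuring 0.98 Å at the reactant end of the path, and at the saddle point we find O5-H5 measuring 1.42 Å at the transition state. On this distance, the forecast of 1.30 Å for O5-H5 is 0.12 Å shorter than the calculated value and counts as a hit. For completeness, the bond at carbon goes from C3-H3 measuring 1.11 Å at the reactant end of the path to C3-H3 measuring 1.62 Å at the transition state.

Next we ask how high the saddle point lies. A word on conventions: energies are given in electronic energy at ωB97M-V/def2-TZVP//B3LYP-D3(BJ)/def2-SVP in the gas phase, unless something else is named, and a barrier is counted from the minimum at the reactant end of the path. The climb comes out as a barrier of 59.0 kcal/mol in electronic energy above the minimum at the reactant end of the path at ωB97M-V/def2-TZVP//B3LYP-D3(BJ)/def2-SVP in the gas phase. The blind forecast of 52.0 kcal/mol for the barrier in electronic energy above the minimum at the reactant end of the path at ωB97M-V/def2-TZVP//B3LYP-D3(BJ)/def2-SVP in the gas phase lies 7.0 kcal/mol under the calculated value. The two ends of the path are separated by a reaction energy of 27.0 kcal/mol in electronic energy between the minima at the two ends of the path at ωB97M-V/def2-TZVP//B3LYP-D3(BJ)/def2-SVP in the gas phase.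

What remains is where on the path the saddle point sits, and for that we need bond orders; the charges are IAO charges and the bond orders are of Wiberg's kind, in the IAO basis, at B3LYP-D3(BJ)/def2-SVP. Bond by bond, H5-H3 stands at 55% of its change in bond order at the transition state, and C3-H3 stands at 63% of its change in bond order. For the third one, O5-H5 stands at 59% of its change in bond order. On average the three forming and breaking bonds stand at 59% of their change in bond order. As to the position, the blind forecast that the transition state would be late does not hold: the saddle point is central.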